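Notes to self. Start at the reactant end of the path, where no bond has started to change and the two molecules are joined to each other by no bond at all.

The whole step, with labels: `CC[C:1](=[C:8]=[O:9])[C:10](C)=[O:7].C[C:2]#[CH:4]>>CC[c:1]1[c:8](=[O:9])[cH:4][c:2](C)[o:7][c:10]1C`. As drawn, from left to right, this step is a [4+2] cycloaddition of an alpha-oxoketene with an alkyne to a 4H-pyran-4-one.

Left side, piece by piece. In `CC[C:1](=[C:8]=[O:9])[C:10](C)=[O:7]`, C1 carries an ethyl group, and it has two further neighbours: the ketene carbon C8, joined through a double bond, and the carbonyl carbon C10, joined through a single bond. C8 has just two neighbours, C1 and O9, with a double bond to each. C10 carries a methyl group and a double bond to O7. Reading along the chain O7, C10, C1, C8, there is a double bond at each end and a single bond in the middle. In `C[C:2]#[CH:4]`, the triple bond joins C2 and C4. C2 carries a methyl group, and C4 is the terminal alkyne carbon, carrying a hydrogen.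

Now the bookkeeping. Two bonds form: O7-C2 and C8-C4. That puts the methyl-bearing alkyne carbon on the oxygen and the hydrogen-bearing alkyne carbon on the ketene carbon. No bond breaks, and no atom leaves. The rest is a change of bond order along the chain and the alkyne. C1-C8 drops to a single bond. O7-C10 drops to a single bond. C10-C1 rises to a double bond. C2-C4 goes from a triple bond to a double bond. C8-O9 is drawn double on both sides, so I give it no word of change here.

Right side: the product `CC[c:1]1[c:10](C)[o:7][c:2](C)[cH:4][c:8]1=[O:9]` has a six-membered ring. Going round it, the atoms are C1, C8, C4, C2, O7, C10. O7 is the one ring oxygen, and its two ring neighbours, C2 and C10, each carry a methyl group. C1 keeps its ethyl group and sits between C10 and C8. C8 is now a ring carbonyl carbon, bearing O9 outside the ring, and it stands between C1 and C4. C4 keeps its hydrogen.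

At B3LYP-D3(BJ)/def2-SVP in the gas phase: electronic energies, counted from the complex of the two partners; a bond's progress is the share made of its change in Wiberg bond order between the path's two ends. The step has a barrier of 19.6 kcal/mol and a reaction energy of -61.3 kcal/mol. At the saddle point O7-C2 measures 2.34 Å (bond order 0.11) and C8-C4 measures 1.99 Å (bond order 0.38). At the saddle point the two forming bonds have come 23% of their way on the mean; its class, 102 steps computed alike, has a median of 24%, with eight of ten from 15% to 27%: this step lies inside that span. Of these steps the half with a reaction energy of -58.8 kcal/mol or under has its saddle points at a median of 21%, the other half at 26%: in this class the bonds have come less far at the saddle points of the more downhill steps; this step is of the more downhill half. Beside two other classes computed alike, from the most downhill on, each with its median reaction energy and the median of how far the bonds have come at its saddle points: this step's class, 102 steps: -58.8 kcal/mol, 24%; a 1,3-shift of boron from carbon to oxygen in an alpha-boryl ketone, 32 steps: -14.0 kcal/mol, 52%; a [2+2] cycloreversion of a cyclobutanone to a ketene and an alkene, 34 steps: +22.7 kcal/mol, 52%. Over the steps of this step's class the bond in O7-C2's place is the further along at the saddle point in 0 of every 100, the one in C8-C4's place in 81; in 19 the two are level or no call can be made; in this step C8-C4 is the further along. In this step's class the bonds have come within 9 points of the class's median in eight of ten or more of the steps: so much to allow for on a next step of the class; less far the more downhill that next step is.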